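The forecaster saw the structures, the bonds that change, the level and the medium; it saw no number from the calculation. Its starting point was this drawing: `CO[C@:9]12[CH:2]=[CH:7][C@H:1]([CH2:5][CH2:11]1)[CH:3]=[C:8]2C#N>>CO[c:9]1[cH:2][cH:7][cH:1][cH:3][c:8]1C#N.[CH2:5]=[CH2:11]`.

As drawn, from left to right, this step is a retro-Diels-Alder loss of an alkene from a bicyclooctadiene to an arene.

Read the left side as a chemist would at the desk. C9 and C1 are the two bridgeheads of the bicycle. C9 carries the methoxy group and C1 carries a hydrogen. Three bridges join them. One is C2 and C7, linked by a double bond. Another is C8 and C3, also linked by a double bond, with the cyano group on C8 next door to C9. The third is the two-carbon bridge of C11 and C5, with single bonds only. Any two bridges make a six-membered ring. C9-C11 and C1-C5 are the two bonds that break. C5 and C11 leave as `C=C`, and the six carbons left behind make up the benzene ring of `COc1ccccc1C#N`, with the methoxy and cyano groups on neighbouring carbons.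

The forecaster reasoned that turning this bicycle into an arene and a free alkene would release a great deal of energy. It argued that the cost of losing two single bonds would come before the gain from the new ring. It reasoned that the methoxy group on C9 would feed electrons toward the carbon losing its bond, while the cyano group on C8 would accept them from the forming ring. It expected this push and pull to ease the climb compared with a bare bicycle. That same push and pull should stretch C9-C11 more than C1-C5. The forecaster concluded that a step releasing so much energy would have an early transition state.

What does the energy look like? Here the level is ωB97M-V/def2-TZVP//B3LYP-D3(BJ)/def2-SVP in the gas phase, energies are told in enthalpy and a barrier is measured from the minimum at the reactant end of the path, save where something else is named. Over the whole step the calculation has a reaction energy of -6.6 kcal/mol at ωB97M-V/def2-TZVP//B3LYP-D3(BJ)/def2-SVP in the gas phase, in enthalpy, between the minima at the two ends of the path. The climb itself comes out as a 30.3 kcal/mol barrier at ωB97M-V/def2-TZVP//B3LYP-D3(BJ)/def2-SVP in the gas phase, in enthalpy, above the minimum at the reactant end of the path. The blind forecast of 35.0 kcal/mol for the barrier in enthalpy above the minimum at the reactant end of the path at ωB97M-V/def2-TZVP//B3LYP-D3(BJ)/def2-SVP in the gas phase came out 4.7 kcal/mol too high.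

Now the two bonds that break. In the optimised bicycle they show a C9-C11 distance of 1.57 Å at the reactant end of the path and a C1-C5 distance of 1.57 Å. The saddle point has a C9-C11 distance of 2.10 Å at the transition state. The forecast of 2.35 Å for C9-C11 came out 0.25 Å too long. For the other bond the calculation has a C1-C5 distance of 2.04 Å. The forecast of 2.15 Å for C1-C5 came out 0.11 Å too long, which counts as a hit. C9-C11 at the transition state, 2.10 Å, is longer than C1-C5, 2.04 Å.

The charges are IAO charges and the bond orders are of Wiberg's kind, in the IAO basis, at B3LYP-D3(BJ)/def2-SVP. How far have the two bonds come at the top of the climb? The bond order of C9-C11 at the transition state, 0.46, and that of C1-C5, 0.51, are about the same. C9-C11 has covered 51% of the way to its product bond order at the transition state, and C1-C5 has covered 47% of the way to its product bond order. The rest of the ring is on the move as well. At C9 the ring bonds show C9-C2 with a bond order of 1.16 and C9-C8 with a bond order of 1.10. At C1 the ring bonds show C7-C1 with a bond order of 1.18 and C1-C3 with a bond order of 1.20. The two double bonds of the bicycle stand at C2-C7 with a bond order of 1.68 and C3-C8 with a bond order of 1.59. The departing pair of carbons shows C5-C11 with a bond order of 1.39.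

Last comes the look of the whole event. On average the two breaking bonds stand at 49% of their change in bond order, with a synchronicity of 0.96 at the transition state. C9-C11 and C1-C5 are about equally far along at the transition state. The path has a single stage. The blind forecast that the transition state would be early does not hold: the saddle point is central.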